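Start with what is drawn. The diene is the furan `Cl[c:4]1o[cH:2][cH:8][cH:9]1`, a five-membered ring with oxygen between C4 and C2. C4 carries a chlorine, C2 carries only hydrogen, and C9 and C8 make up the back of the ring. The partner is the alkene `N#C/[CH:1]=[CH:5]/Cl`, with the cyano group on C1 and a chlorine on C5, on opposite sides of the double bond.

The two ends of the furan and the two ends of the alkene can pair up in two ways. In the meta paths the new bonds are C4-C5 and C2-C1, which puts the two chlorine-bearing carbons next to each other in the product. In the ortho paths the new bonds are C4-C1 and C2-C5, and the carbon with the cyano group ends up next to C4. Each pairing comes in an endo and an exo form, which gives four paths from the same two molecules. In every one the reacting atoms form a ring of six atoms at the transition state, and the product is an oxygen-bridged bicycle, for example `N#C[C@@H]1[C@@H](Cl)[C@]2(Cl)C=C[C@H]1O2` on the endo meta path and `N#C[C@H]1[C@H](Cl)[C@H]2C=C[C@]1(Cl)O2` on the endo ortho path.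

From the structures alone, the forecaster reasoned that the chlorine on the furan would act as a donor through its lone pair and make C2 the best donating end. The forecaster thought that the cyano group would make C5 the best accepting end of the alkene, so that C2 should bond to C5. It also expected the meta pairing to suffer from two chlorines on neighbouring carbons. The forecaster expected that both ortho paths would have barriers below both meta paths. Within each pairing the forecaster argued that the endo form would lie below the exo form, and it thought this second gap would be the smaller of the two.

For the energies, what follows is electronic energy at ωB97M-V/def2-TZVP on geometries from B3LYP-D3(BJ)/def2-SVP in the gas phase wherever nothing else is named, with each barrier counted from the separated molecules. As to the order of the four, the blind forecast that the barriers would rise in the order the endo ortho path, the exo ortho path, the endo meta path and the exo meta path stays open: the calculation does not settle it: in rising order of the barrier in electronic energy above the separated molecules at ωB97M-V/def2-TZVP//B3LYP-D3(BJ)/def2-SVP in the gas phase: the endo ortho path, 20.0 kcal/mol, and the exo meta path, 20.1 kcal/mol, and the endo meta path, 21.0 kcal/mol, and the exo ortho path, 21.0 kcal/mol, about the same. The whole set spans a range of 1.0 kcal/mol between the lowest and the highest value of the barrier in electronic energy above the separated molecules at ωB97M-V/def2-TZVP//B3LYP-D3(BJ)/def2-SVP in the gas phase in the series.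

What sets the four transition states apart is then a question of geometry and charge. Here by bond order is meant the Wiberg bond order in the IAO basis, by charge the IAO charge, at B3LYP-D3(BJ)/def2-SVP. On position along the path, the transition state is central in all four paths. The evenness of the two new bonds differs between the paths: in rising order of the synchronicity at the transition state: the exo ortho path, 0.67; the endo ortho path, 0.80; the exo meta path, 0.87; the endo meta path, 0.94. For one path the calculation names the order of the bonds: at the transition state of the exo ortho path, C4-C1 is less advanced than C2-C5.

The charges on the alkene carbons are worth a look beside this. The exo ortho saddle point carries -0.25 e on C1 at the transition state of the exo ortho path and -0.11 e on C5. The endo meta saddle point carries -0.22 e on C1 at the transition state of the endo meta path and -0.14 e on C5.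

All four products sit below the starting pair. The optimised structures give a reaction energy of -16.4 kcal/mol in electronic energy between the separate, relaxed molecules of the two sides at ωB97M-V/def2-TZVP//B3LYP-D3(BJ)/def2-SVP in the gas phase on the endo ortho path. Its exo meta rival comes to a reaction energy of -16.1 kcal/mol in electronic energy between the separate, relaxed molecules of the two sides at ωB97M-V/def2-TZVP//B3LYP-D3(BJ)/def2-SVP in the gas phase on the exo meta path.

That leaves the two paths at the head of the list. In the calculation, the barrier in electronic energy above the separated molecules at ωB97M-V/def2-TZVP//B3LYP-D3(BJ)/def2-SVP in the gas phase of the endo ortho path and that of the exo meta path lie 0.1 kcal/mol apart, which counts as about the same. On the question of selectivity, the endo ortho path and the exo meta path lie too close to name a winner.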